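I look at the groups first, in the step as drawn: `CCC[C:4]1=[C:1](C)[N:9](C)[C:5](=[O:2])[C:7]1=O>>CCC[C:4](/[C:1](C)=[N:9]/C)=[C:7]=O.[C-:5]#[O+:2]`. The ring has five atoms. C4 bears the propyl group. C1 bears a methyl group, and N9 bears another. C5 and C7 are the two neighbouring carbonyl carbons, and C5 carries O2. Both bonds that break, N9-C5 and C5-C7, end at C5. So C5 leaves with O2. N9-C1 rises to a double bond. C7-C4 rises to a double bond. C4-C1 drops to a single bond. C5-O2 rises to a triple bond. As drawn, from left to right, this step is a loss of carbon monoxide from a pyrrole-2,3-dione to an imidoylketene.

How hard is this? The forecaster reasoned that the bond between the two carbonyl carbons should be weak. It reasoned that the nitrogen lone pair would push into the forming imine bond. The forecaster thought that conjugation should steady the open imidoylketene. The forecaster concluded that the loss should come easier than from an unactivated ring. For the overall energy, the forecaster argued that the products should sit above the reactant. It reasoned that the amide delocalisation and the cyclic conjugation of the dione would be lost.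

Now I need an energy. Barriers are counted from the reactant at its lowest located minimum; unless something else is named they are given in electronic energy, in the gas phase, at ωB97M-V/def2-TZVP//B3LYP-D3(BJ)/def2-SVP. For this saddle point I take a barrier in electronic energy above the reactant at its lowest located minimum at ωB97M-V/def2-TZVP//B3LYP-D3(BJ)/def2-SVP in the gas phase that comes to 49.1 kcal/mol. The blind forecast of 36.0 kcal/mol for the barrier in electronic energy above the reactant at its lowest located minimum at ωB97M-V/def2-TZVP//B3LYP-D3(BJ)/def2-SVP in the gas phase came out 13.1 kcal/mol too low.

I go through the kinds of energy one at a time. Zero-point energy comes first, and I write down a barrier in electronic energy with zero-point energy above the reactant at its lowest located minimum at ωB97M-V/def2-TZVP//B3LYP-D3(BJ)/def2-SVP in the gas phase that comes to 45.6 kcal/mol. Enthalpy is next, with a barrier in enthalpy above the reactant at its lowest located minimum at ωB97M-V/def2-TZVP//B3LYP-D3(BJ)/def2-SVP in the gas phase that comes to 46.4 kcal/mol. Then free energy, where I note a barrier in free energy (harmonic, 1 atm) above the reactant at its lowest located minimum at ωB97M-V/def2-TZVP//B3LYP-D3(BJ)/def2-SVP in the gas phase that comes to 44.3 kcal/mol.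

The low modes need a word. The treatment after Grimme gives each vibration an entropy between that of a harmonic oscillator and that of a free rotor, the softer vibration lying closer to the rotor, while zero-point energy and enthalpy stay harmonic. With it I have a barrier in free energy (low modes after Grimme, 1 atm) above the reactant at its lowest located minimum at ωB97M-V/def2-TZVP//B3LYP-D3(BJ)/def2-SVP in the gas phase that comes to 44.6 kcal/mol.

Now the standard state. I change it and write a barrier in free energy (harmonic, 1 M) above the reactant at its lowest located minimum at ωB97M-V/def2-TZVP//B3LYP-D3(BJ)/def2-SVP in the gas phase that comes to 44.3 kcal/mol. The Grimme treatment on that state gives a barrier in free energy (low modes after Grimme, 1 M) above the reactant at its lowest located minimum at ωB97M-V/def2-TZVP//B3LYP-D3(BJ)/def2-SVP in the gas phase that comes to 44.6 kcal/mol.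

Next I keep the structures and change the level. On the geometries optimised at B3LYP-D3(BJ)/def2-SVP, the saddle point's and those of the minima on both sides, the barrier in electronic energy above the reactant at its lowest located minimum in the gas phase comes to 51.9 kcal/mol at B3LYP-D3(BJ)/def2-SVP, 51.0 kcal/mol at M06-2X/6-31G(d), 60.2 kcal/mol at PBE0-D3(BJ)/def2-SVP, 52.7 kcal/mol at ωB97X-D/def2-TZVP and 49.1 kcal/mol at ωB97M-V/def2-TZVP. I note each shift from the geometry's own level. Going from B3LYP-D3(BJ)/def2-SVP to M06-2X/6-31G(d)//B3LYP-D3(BJ)/def2-SVP, in electronic energy in the gas phase, moves the barrier, counted from the reactant at its lowest located minimum, by 0.9 kcal/mol, which counts as about the same. Then, going from B3LYP-D3(BJ)/def2-SVP to PBE0-D3(BJ)/def2-SVP//B3LYP-D3(BJ)/def2-SVP, in electronic energy in the gas phase, raises the barrier, counted from the reactant at its lowest located minimum, by 8.3 kcal/mol. And going from B3LYP-D3(BJ)/def2-SVP to ωB97X-D/def2-TZVP//B3LYP-D3(BJ)/def2-SVP, in electronic energy in the gas phase, moves the barrier, counted from the reactant at its lowest located minimum, by 0.8 kcal/mol, which counts as about the same.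

Where does the step lead? The path has a 34.1 kcal/mol reaction energy in electronic energy between the minima at the two ends of the path at ωB97M-V/def2-TZVP//B3LYP-D3(BJ)/def2-SVP in the gas phase. It also has a 42.6 kcal/mol reaction energy in electronic energy between the minima at the two ends of the path at B3LYP-D3(BJ)/def2-SVP in the gas phase. The step shows a 33.5 kcal/mol reaction energy in electronic energy between the separate, relaxed molecules of the two sides at ωB97M-V/def2-TZVP//B3LYP-D3(BJ)/def2-SVP in the gas phase. The blind forecast of 10.0 kcal/mol for the reaction energy in electronic energy between the separate, relaxed molecules of the two sides at ωB97M-V/def2-TZVP//B3LYP-D3(BJ)/def2-SVP in the gas phase came out 23.5 kcal/mol too low.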